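What can be read off the drawing before any number is trusted? In the diene `[CH2:1]=[CH:5]/[CH:8]=[CH:2]/C(F)(F)F` the trifluoromethyl group sits on C2, while C1 at the other end is a methylene end. The aldehyde `CN(C)C(=O)C[CH:9]=[O:4]` has a methylene on its carbon C9, and that methylene carries the dimethylcarbamoyl group. In the other member, `O=CCc1ccoc1`, the same methylene carries a 3-furyl group.

The reaction as drawn is `FC(F)(F)/[CH:2]=[CH:8]/[CH:5]=[CH2:1].CN(C)C(=O)C[CH:9]=[O:4]>>CN(C)C(=O)C[C@@H:9]1[CH2:1][CH:5]=[CH:8][C@@H:2](C(F)(F)F)[O:4]1`. Two bonds form, C1-C9 and C2-O4, and a six-membered ring closes. In the drawing C9-O4 drops to a single bond, C1-C5 and C8-C2 drop to single bonds, and C5-C8 rises to a double bond. So where does the change sit? It stands on no atom that gains a bond, but one atom away from C9.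

What might that one change do? The forecaster reasoned that the dimethylcarbamoyl group would pull on C9 and make that carbon a better electrophile. It expected the 3-furyl group to be close to electronically neutral. The forecaster expected the lower barrier for the dimethylcarbamoyl member. The forecaster guessed a size for the gap too. It reasoned that the saturated carbon between the group and C9 would weaken the effect.

Here the level is ωB97M-V/def2-TZVP//B3LYP-D3(BJ)/def2-SVP in the gas phase, energies are told in electronic energy and a barrier is measured from the separated molecules, save where something else is named. The blind forecast that the dimethylcarbamoyl member would have the lower barrier holds: the barrier in electronic energy above the separated molecules at ωB97M-V/def2-TZVP//B3LYP-D3(BJ)/def2-SVP in the gas phase for the 3-furyl member, 26.2 kcal/mol, is higher than that for the dimethylcarbamoyl member, 23.4 kcal/mol. On the size of the gap, the blind forecast of 1.5 kcal/mol for the gap by which the dimethylcarbamoyl member would lie below the other, both barriers taken in electronic energy above the separated molecules at ωB97M-V/def2-TZVP//B3LYP-D3(BJ)/def2-SVP in the gas phase, came out 1.3 kcal/mol too small, which counts as a hit.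

How far apart, then, do the two members stand? In the calculation, the barrier in electronic energy above the separated molecules at ωB97M-V/def2-TZVP//B3LYP-D3(BJ)/def2-SVP in the gas phase of the 3-furyl member lies 2.8 kcal/mol above that of the dimethylcarbamoyl member.

A barrier alone says nothing about the bonds, and a sceptic wants each transition state looked at. The changed group stands one atom away from C9. The bond to ask about is C1-C9, and then C2-O4. By bond order is meant the Wiberg bond order in the IAO basis, at B3LYP-D3(BJ)/def2-SVP. For these two bonds, the two members are about the same in the C1-C9 distance, the C2-O4 distance, the share of its change in bond order that C1-C9 has made and the share of its change in bond order that C2-O4 has made, all at the transition state. And the place of the saddle point along the path? Here the transition state is central in both members.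

Where does the step end? For the two products, the reaction energy in electronic energy between the separate, relaxed molecules of the two sides at ωB97M-V/def2-TZVP//B3LYP-D3(BJ)/def2-SVP in the gas phase for the dimethylcarbamoyl member, -29.6 kcal/mol, and that for the 3-furyl member, -28.6 kcal/mol, are about the same.

A sceptic will ask for a second reading of the barriers as well. From the geometry's own method, the barrier in electronic energy above the separated molecules at B3LYP-D3(BJ)/def2-SVP in the gas phase for the dimethylcarbamoyl member, 15.8 kcal/mol, is lower than that for the 3-furyl member, 20.2 kcal/mol.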